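`C/[CH:4]=[CH:8]/[CH-:9][N+:1](c1ccc(C#N)cc1)=[CH2:6]`

A: Both reactions share one frame: a methylene end C6 on N1, then the chain C9, C8 and C4, with a methyl group on C4. Here is the 4-cyanophenyl member as drawn: `C/[CH:4]=[CH:8]/[CH-:9][N+:1](c1ccc(C#N)cc1)=[CH2:6]>>C[C@H:4]1[CH2:6][N:1](c2ccc(C#N)cc2)[CH:9]=[CH:8]1`.

B: What has to happen to the bonds?

A: C6-C4 forms. N1-C6 drops to a single bond, C8-C4 drops to a single bond, and C9-C8 rises to a double bond. The product in each reaction is a five-membered ring.

B: And what is changed between the two?

A: The group on N1. The other partner is `[CH2:6]=[N+:1]([CH-:9]/[CH:8]=[CH:4]/C)c1ccccc1Cl`, the 2-chlorophenyl member. Its chlorine stands at the ortho position of the benzene ring, while the cyano group of the 4-cyanophenyl member stands at the para position. N1 is bonded to C6, an atom that gains a bond, and the changed group sits on N1.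

B: Then the open questions are plain. How high is the barrier in each member? What happens at the transition state? Where does each step end?

A: Take the barrier. For the energies, unless the sentence names something else, read every energy as electronic energy at ωB97M-V/def2-TZVP on geometries from B3LYP-D3(BJ)/def2-SVP in the gas phase and every barrier as measured from the reactant at its lowest located minimum. In the calculation, from the 4-cyanophenyl member to the 2-chlorophenyl member the barrier in electronic energy above the reactant at its lowest located minimum at ωB97M-V/def2-TZVP//B3LYP-D3(BJ)/def2-SVP in the gas phase goes up by 1.5 kcal/mol, from 7.2 kcal/mol to 8.7 kcal/mol.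

B: Now the transition state. C6 stands next to N1 and is one end of the new bond.

A: Then a word on the terms: bond orders are Wiberg bond orders in the IAO basis and charges are IAO charges, at B3LYP-D3(BJ)/def2-SVP.

B: How far has C6-C4 come in each member, and what charges stand on C6 and C4?

A: In the calculation, the transition state is early in both members, and the two members are about the same in the share of its change in bond order that C6-C4 has made, the charge on C6 and the charge on C4, all at the transition state.

B: Where does each step end?

A: At the ring, and the reaction energy in electronic energy between the reactant and the product, each at its lowest located minimum at ωB97M-V/def2-TZVP//B3LYP-D3(BJ)/def2-SVP in the gas phase for the 2-chlorophenyl member, -47.4 kcal/mol, is higher than that for the 4-cyanophenyl member, -51.9 kcal/mol.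

B: What do the two barriers look like on the method used for the geometries?

A: There, the barrier in electronic energy above the reactant at its lowest located minimum at B3LYP-D3(BJ)/def2-SVP in the gas phase for the 4-cyanophenyl member, 8.4 kcal/mol, and that for the 2-chlorophenyl member, 9.3 kcal/mol, are about the same.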